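`C[Se@:5]([CH2:1][C:2](c1ccccc1Cl)=[CH2:7])=[O:6]`

Look at the ring of five reacting atoms at the saddle point, the atoms in which the bonds change: Se5, O6, C7, C2 and C1. Here is the step as drawn: `C[Se@:5]([CH2:1][C:2](c1ccccc1Cl)=[CH2:7])=[O:6]>>C[Se:5][O:6][CH2:7][C:2](c1ccccc1Cl)=[CH2:1]`. What do you see on the left? Se5 carries a methyl group, O6 and the carbon chain through C1, and C2 bears the chlorophenyl group and the double bond to C7. And on the right? O6 now links Se5 to C7, and the double bond stands between C2 and C1. So which bonds must change? C7-O6 forms and C1-Se5 breaks. C2-C1 rises to a double bond, C7-C2 drops to a single bond, and Se5-O6 drops to a single bond. As drawn, from left to right, this step is a [2,3]-sigmatropic rearrangement of an allylic sulfoxide or selenoxide (the Mislow-Evans type).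

The saddle point and the minima on both sides were optimised at B3LYP-D3(BJ)/def2-SVP, and every other level you meet here is a single point on those geometries. Two questions are open. How high is the barrier for this step, and how far does that number differ from level to level? What follows is electronic energy at B3LYP-D3(BJ)/def2-SVP in the gas phase, with each barrier counted from the reactant at its lowest located minimum, wherever nothing else is named. The calculation gives a 10.4 kcal/mol barrier at B3LYP-D3(BJ)/def2-SVP in the gas phase, in electronic energy, above the reactant at its lowest located minimum. For the whole step you then have a -18.3 kcal/mol reaction energy at B3LYP-D3(BJ)/def2-SVP in the gas phase, in electronic energy, between the reactant and the product, each at its lowest located minimum.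

What happens when you remove the dispersion term? Here the calculation yields an 11.3 kcal/mol barrier at B3LYP/def2-SVP//B3LYP-D3(BJ)/def2-SVP in the gas phase, in electronic energy, above the reactant at its lowest located minimum. The whole step comes out with a -19.5 kcal/mol reaction energy at B3LYP/def2-SVP//B3LYP-D3(BJ)/def2-SVP in the gas phase, in electronic energy, between the reactant and the product, each at its lowest located minimum. At B3LYP-D3(BJ)/def2-SVP, in electronic energy, the D3(BJ) dispersion term moves the barrier, counted from the reactant at its lowest located minimum, by 0.9 kcal/mol: the two values count as about the same.

What about another functional, with the basis set kept? Here you find a 12.8 kcal/mol barrier at PBE0-D3(BJ)/def2-SVP//B3LYP-D3(BJ)/def2-SVP in the gas phase, in electronic energy, above the reactant at its lowest located minimum. The whole step comes out with a -17.6 kcal/mol reaction energy at PBE0-D3(BJ)/def2-SVP//B3LYP-D3(BJ)/def2-SVP in the gas phase, in electronic energy, between the reactant and the product, each at its lowest located minimum. With B3LYP-D3(BJ)/def2-SVP as the reference, PBE0-D3(BJ)/def2-SVP//B3LYP-D3(BJ)/def2-SVP gives a barrier, counted from the reactant at its lowest located minimum, that is 2.4 kcal/mol higher, in electronic energy in the gas phase.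

And another basis set, with that functional kept? Here you find a 15.5 kcal/mol barrier at PBE0-D3(BJ)/def2-TZVP//B3LYP-D3(BJ)/def2-SVP in the gas phase, in electronic energy, above the reactant at its lowest located minimum. The whole step comes out with a -10.5 kcal/mol reaction energy at PBE0-D3(BJ)/def2-TZVP//B3LYP-D3(BJ)/def2-SVP in the gas phase, in electronic energy, between the reactant and the product, each at its lowest located minimum. With B3LYP-D3(BJ)/def2-SVP as the reference, PBE0-D3(BJ)/def2-TZVP//B3LYP-D3(BJ)/def2-SVP gives a barrier, counted from the reactant at its lowest located minimum, that is 5.1 kcal/mol higher, in electronic energy in the gas phase.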